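Student: How high is the barrier for closing this ring, and how long are the two forming bonds at the transition state?

Let us begin with what a forecaster had in hand before any number existed. It had the drawn structures, the list of bonds that change, the level and the medium, and the questions. It had no energy, no length and no bond order from the calculation. The reaction is `C[C:9]#[N+:6][CH2-:7].O=[N+]([O-])/[CH:8]=[CH:3]/C1CC1>>C[C:9]1=[N:6][CH2:7][C@H:8]([N+](=O)[O-])[C@H:3]1C1CC1`, and partner A is `[CH2-:7][N+:6]#[C:9]C`, which bears N6, C7 and C9, and partner B is `O=[N+]([O-])/[CH:8]=[CH:3]/C1CC1`, which bears C3 and C8. As drawn, C7 carries a formal negative charge, N6 a formal positive charge, and C9 bears a methyl group. In the other molecule the nitro group stands on C8 and the cyclopropyl group on C3. C9-C3 forms and C7-C8 forms, and a five-membered ring is the result.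

The forecaster reasoned that the nitro group would place the largest empty-orbital weight of the alkene on C3. It thought that the cyclopropyl group would not undo this. The forecaster judged C9 to be the more nucleophilic end of the three-atom unit, so it expected the contact of C9 with C3 to be the tighter of the two at the saddle point. The contact of C7 with C8 should then be the longer one, in the forecaster's view. For the energy, the forecaster argued that the orbital gap between the two molecules would be small and that the climb from the complex should be low. The forecaster reasoned that the ring closure would release much energy, so the transition state should come early.

Now to the calculation, starting with geometry. The optimised saddle point has C9-C3 measuring 2.31 Å at the transition state. On this distance, the forecast of 2.15 Å for C9-C3 is 0.16 Å shorter than the calculated value. The second contact appears as C7-C8 measuring 2.78 Å. The forecast of 2.60 Å for C7-C8 is 0.18 Å shorter than the calculated value. For scale, the finished ring has C9-C3 measuring 1.53 Å at the product end of the path and C7-C8 measuring 1.56 Å.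

Before any energy a convention is needed: energies are given in electronic energy at ωB97M-V/def2-TZVP//B3LYP-D3(BJ)/def2-SVP in the gas phase, unless something else is named, and a barrier is counted from the complex of the two partners. The frontier orbitals of the two molecules show a gap of 3.0 eV from the HOMO of partner A to the LUMO of partner B at B3LYP-D3(BJ)/def2-SVP. Counted from the two molecules apart, the 5.7 kcal/mol of electronic energy to distort partner A, the 5.5 kcal/mol of electronic energy to distort partner B and the electronic interaction energy of -15.6 kcal/mol between them add up to the barrier of -4.4 kcal/mol in electronic energy above the separated molecules at B3LYP-D3(BJ)/def2-SVP in the gas phase. From the complex, the calculation finds a 5.1 kcal/mol barrier in electronic energy above the complex of the two partners at ωB97M-V/def2-TZVP//B3LYP-D3(BJ)/def2-SVP in the gas phase. Regarding that height, the blind forecast of 8.0 kcal/mol for the barrier in electronic energy above the complex of the two partners at ωB97M-V/def2-TZVP//B3LYP-D3(BJ)/def2-SVP in the gas phase lies 2.9 kcal/mol over the calculated value. The whole step ends with a reaction energy in electronic energy between the minima at the two ends of the path at ωB97M-V/def2-TZVP//B3LYP-D3(BJ)/def2-SVP in the gas phase that comes to -71.6 kcal/mol.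

What remains is the place of the saddle point along the path. A word on terms: by bond order is meant the Wiberg bond order in the IAO basis, by charge the IAO charge, at B3LYP-D3(BJ)/def2-SVP. In these terms, C9-C3 has covered 26% of the way to its product bond order at the transition state, and C7-C8 has covered 12% of the way to its product bond order. On average the two forming bonds stand at 19% of their change in bond order. As for where that puts it, the blind forecast that the transition state would be early holds: this is an early transition state.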